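Notes to self on the ring opening of `CC(=O)[C:8]1(O)[O:7][C:9](C)=[CH:6]1` to `CC(=O)/[C:8](O)=[CH:6]/[C:9](C)=[O:7]`.

Start with what the drawing shows. The reacting atoms C8, O7, C9 and C6 make up a four-membered ring. C8 carries a hydroxyl group and an acetyl group. C9 carries a methyl group and is drawn with a double bond to C6, which has only a hydrogen. O7 bridges C8 and C9. In the product the ring is gone and the chain is open.

Bond bookkeeping from the drawings: C8-O7 breaks. C8-C6 rises to a double bond. C9-C6 drops to a single bond. C9-O7 rises to a double bond, which turns O7 into a ketone oxygen next to the methyl group. The four reacting atoms also form the four-membered ring of the transition state.

Now the view from the structures alone. The forecaster reasoned that this is a four-electron electrocyclic opening, and it expected no intermediate along the way. The path should climb once and descend once. The forecaster argued that the hydroxyl and acetyl groups on C8 would help the opening, since the new double bond at C8 would be an enol conjugated with the acetyl carbonyl. The forecaster thought that the methyl group on C9 would stabilise the new ketone. It reasoned that loss of the small ring and gain of conjugation would make the step strongly exothermic. The forecaster inferred that the transition state should therefore come while the ring is still recognisably closed. The forecaster also expected these substituents to bring the barrier below that of an unsubstituted ring of this kind.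

Conventions for everything below: the level is B3LYP-D3(BJ)/def2-SVP in the gas phase and the energies are given in electronic energy, unless something else is named; a barrier is counted from the minimum at the reactant end of the path. Also, charges are IAO charges and bond orders are Wiberg bond orders in the IAO basis.

Walking the path from the reactant end, the thing to watch is the carbon-oxygen bond at C8. The calculation gives a point on the way up the climb: 24% into the stretch of the path in which the bonds change, the electronic energy at B3LYP-D3(BJ)/def2-SVP in the gas phase stands at 8.8 kcal/mol above the minimum at the reactant end of the path; C8-O7 is 1.77 Å long (bond order 0.65).

Where does the top of the climb lie? By the calculation, the transition state comes at 80% of the stretch of the path in which the bonds change. On the position: the blind forecast that the transition state would be early does not hold: judged by how far the bond changes have come, the transition state is late.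

How high is the top? The calculation gives a barrier of 18.1 kcal/mol in electronic energy above the minimum at the reactant end of the path at B3LYP-D3(BJ)/def2-SVP in the gas phase. Single points on the same geometries give a barrier of 22.6 kcal/mol in electronic energy above the minimum at the reactant end of the path at ωB97M-V/def2-TZVP//B3LYP-D3(BJ)/def2-SVP in the gas phase. On the height: the blind forecast of 20.0 kcal/mol for the barrier in electronic energy above the minimum at the reactant end of the path at B3LYP-D3(BJ)/def2-SVP in the gas phase came out 1.9 kcal/mol too high, which counts as a hit.

Next, look at the same bond beyond the top, near the end of the stretch. There the calculation gives this: 97% into the stretch of the path in which the bonds change, the electronic energy at B3LYP-D3(BJ)/def2-SVP in the gas phase stands at 16.2 kcal/mol above the minimum at the reactant end of the path; C8-O7 is 2.31 Å long (bond order 0.12).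

What remains is the shape of the profile as a whole: the blind forecast that the path would run in one stage holds: the path runs in one stage.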